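`[N-:2]=[N+:3]=[O:6].C[C:7]#[C:5]c1ccoc1`

How high is the barrier when nitrous oxide adds across this alkyne?

Start with the ring of five reacting atoms at the saddle point, where the bonds change: N2, N3 and O6 from one molecule, C5 and C7 from the other. The reaction as drawn is `[N-:2]=[N+:3]=[O:6].C[C:7]#[C:5]c1ccoc1>>C[c:7]1[o:6][n:3][n:2][c:5]1-c1ccoc1`. As drawn, from left to right, this step is a 1,3-dipolar cycloaddition of nitrous oxide to an alkyne.

Nitrous oxide is a chain of three atoms: N2 at one end carries the formal negative charge, N3 in the middle carries the formal positive charge, and O6 stands at the other end, with a double bond on each side of N3. N2 and O6 carry no further group. The alkyne has its triple bond between C7 and C5. C7 bears a methyl group. C5 bears a furan ring, attached through a ring carbon that is one atom removed from the ring oxygen. Two bonds form: O6-C7 at one end of the chain, and N2-C5 at the other. C7-C5 drops to a double bond, and O6-N3 drops to a single bond. The product carries a new ring closed by these two bonds, in which C7 bears the methyl group and C5 the furan ring.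

B3LYP-D3(BJ)/def2-SVP for energies, geometries and harmonic frequencies alike, ideal gases at 298.15 K and 1 atm each; in this class two molecules meet at the saddle point, and barriers count from the separated molecules. The Gibbs free energy of activation is the electronic barrier plus the changes in zero-point energy and thermal enthalpy, plus the entropy term, which is minus the temperature times the change in entropy. This step's correction, +12.6 kcal/mol, is the barrier in free energy, 36.2 kcal/mol, less the electronic barrier, 23.6 kcal/mol. Taken alone the entropy term amounts to +12.6 kcal/mol; joining two freely moving molecules into one unit at the saddle point trades translation and rotation for vibration. Among 119 steps of this class the correction runs from +10.5 kcal/mol to +12.3 kcal/mol in four cases of five, with +11.0 kcal/mol as its median; the step told here lies over that range. With only the electronic barrier of a further step in hand: add 11.0 kcal/mol, keep 1.3 kcal/mol as margin; at least four of five counted steps lay inside. Applied here the rule yields 34.6 kcal/mol, the calculation 36.2 kcal/mol; that leaves 1.6 kcal/mol, which is outside the margin.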